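`C[c:2]1[n:4][n:9][n:3](-c2ccc(-c3ccccc3)cc2)[n:6]1`

A methyl group on C2 and an aryl group on N3 are the two substituents in the reaction as drawn: `C[c:2]1[n:4][n:9][n:3](-c2ccc(-c3ccccc3)cc2)[n:6]1>>C[C:2]#[N+:6][N-:3]c1ccc(-c2ccccc2)cc1.[N:4]#[N:9]`. The step drawn here, read from left to right, is a loss of dinitrogen from a 2,5-disubstituted tetrazole to a nitrile imine.

The reactant `C[c:2]1[n:4][n:9][n:3](-c2ccc(-c3ccccc3)cc2)[n:6]1` is a five-membered ring of one carbon atom and four nitrogen atoms, running C2, N4, N9, N3, N6 and back to C2. C2 is the ring carbon, and the methyl group is its one substituent. N3 stands between N9 and N6 and bears the aryl group, a phenyl ring that carries a second phenyl ring para to N3. N4, N9 and N6 carry no substituent. N4 is bonded to C2 and N9 is bonded to N3, and these two nitrogen atoms are neighbours in the ring.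

Two ring bonds break, C2-N4 and N3-N9. They are the two bonds that tie the pair N4 and N9 to the rest of the ring, and that pair leaves as dinitrogen, `[N:4]#[N:9]`, in which N9-N4 rises to a triple bond. The bonds from C2 to the methyl carbon and from N3 to the aryl ring are the same on both sides of the arrow. The other product, `C[C:2]#[N+:6][N-:3]c1ccc(-c2ccccc2)cc1`, is an open chain in place of the ring: C2-N6 rises to a triple bond, N6 bears a formal positive charge, and N3, still holding the aryl group, bears a formal negative charge.

Both barriers count from the reactant at its lowest located minimum, at B3LYP-D3(BJ)/def2-SVP in the gas phase, with geometries and harmonic frequencies of that level; in this class one molecule passes through the saddle point. Added here is the change in zero-point energy, the energy that a molecule's vibrations keep even at absolute zero. The barrier goes from 39.0 kcal/mol in electronic energy to 35.4 kcal/mol with zero-point energy: by -3.6 kcal/mol. In the 197 reactions counted for this class the median correction is -3.7 kcal/mol, four in five from -3.9 kcal/mol to -3.6 kcal/mol. For a further reaction of the class: its electronic barrier less 3.7 kcal/mol, margin 0.2 kcal/mol: enough in at least four of five counted reactions. What the median correction gives here, 35.3 kcal/mol, misses the computed 35.4 kcal/mol by 0.1 kcal/mol: inside the margin.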